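`C[C@H]1C[C@@H:5]2[CH:9]=[N:2][C@@:7]1(C)[N:4]=[N:6]2>>C[C@H]1C[CH:5]=[CH:9][N:2]=[C:7]1C.[N:6]#[N:4]`

`CCS[C@H]1C[C@@H:5]2[CH:9]=[N:2][C@@:7]1(C)[N:4]=[N:6]2>>CCS[C@H]1C[CH:5]=[CH:9][N:2]=[C:7]1C.[N:6]#[N:4]`

Each of the two reactions drawn here, read from left to right, is a retro-Diels-Alder loss of dinitrogen from the bridged adduct of an azine and an alkene or allene.

The methyl member and the ethylthio member share one bridged skeleton. Its bridgehead atoms are C5, which carries a hydrogen, and C7, which carries a methyl group. Three two-atom bridges join them: the nitrogen pair, with N4 on C7 and N6 on C5; the pair N2 and C9, with N2 on C7 and C9 on C5; and a two-carbon bridge, with a methylene carbon on C5 and a ring carbon bearing one hydrogen on C7. Neither reaction joins two atoms that were unbonded. In both, two bonds break, C7-N4 and N6-C5. As drawn, N4-N6 rises to a triple bond, C7-N2 rises to a double bond, C5-C9 rises to a double bond, and C9-N2 drops to a single bond. The one group changed stands on the unlabelled ring carbon bonded to C7: a methyl group in the methyl member, and an ethylthio group, attached through sulfur, in the ethylthio member. It therefore sits next to a reacting atom, C7, and on none. Each reaction gives dinitrogen, from N4 and N6, and a six-membered ring containing N2 as its one nitrogen, with the changed group still in place.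

The numbers compared are barriers at B3LYP-D3(BJ)/def2-SVP in the gas phase; a barrier means, for both members, the height above the reactant at its lowest located minimum; one set of geometries, from B3LYP-D3(BJ)/def2-SVP, serves both kinds of energy, and the harmonic frequencies come from there too; gaps of 1.0 kcal/mol or less are left uncalled; a free energy here means 298.15 K and an ideal gas at 1 atm for every molecule. In electronic energy the barrier is 7.1 kcal/mol for the methyl member and 8.6 kcal/mol for the ethylthio member, a gap of 1.5 kcal/mol with the methyl member as the lower. The methyl member's barrier stands at 5.0 kcal/mol and the ethylthio member's at 5.4 kcal/mol in free energy; at 0.4 kcal/mol apart the two are too close to call. With the change of the kind of energy the methyl member's barrier moves by -2.1 kcal/mol and the ethylthio member's by -3.2 kcal/mol; the gap, the ethylthio member's barrier less the methyl member's, goes from +1.5 kcal/mol to +0.4 kcal/mol: a move of 1.1 kcal/mol. With 416 pairs of 385 reactions of this class counted, the same change of the kind of energy moves a barrier by 2.2 kcal/mol in the median and a pair's gap by 0.1 kcal/mol, sizes without sign; eight of ten gaps move by 0.3 kcal/mol or less; the order that is called in electronic energy, in 71 pairs, stands in free energy in 44, is turned round in none and is too close to call in 27; this pair is one of those counted. Where a further pair of the class comes in, carry the gap over from electronic energy to free energy unchanged and allow 0.3 kcal/mol, which covers eight cases of ten; against a gap's 0.1 kcal/mol, a barrier's own median move is 2.2 kcal/mol: twice as much or more; these numbers leave aside how near the harmonic treatment comes to the truth. The gap of this pair moves by 1.1 kcal/mol, which lies beyond the 0.3 kcal/mol that covers eight cases of ten; and the order that is called in electronic energy cannot be called in free energy.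

How often such an estimate holds was counted on some computed cases of the class; for further cases it may hold less often.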